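What is the barrier of the step below, and how does its value move with the kind of energy and the level of theory? In the drawing `COC(=O)[c:4]1c(=O)o[cH:9][cH:8][cH:1]1.Br[CH:2]=[CH2:3]>>COC(=O)[C@@:4]12C(=O)O[C@@H:9]([CH:8]=[CH:1]1)[C@H:2](Br)[CH2:3]2`, the ester group sits on C4, next to the lactone carbonyl; C9 is bonded to the ring oxygen, and C1 and C8 lie between them. On the alkene, C2 bears the bromine and C3 is the methylene end. The step drawn here, read from left to right, is a Diels-Alder reaction of a 2-pyrone with an alkene. The new bonds are C4-C3 and C9-C2, C1-C8 rises to a double bond, and C4-C1, C8-C9 and C3-C2 drop to single bonds.

The forecaster reasoned that the ester group and the lactone carbonyl pulled density out of the ring, and that the bromine gave the alkene only a weak donor character. One would expect the barrier to reflect a pairing with no strong push from either side. The forecaster reasoned that the ring's delocalization had to be disrupted on the way to the saddle point, and that the quaternary carbon at C4 would add to the cost. The forecaster argued that turning two pi bonds into two sigma bonds should release energy, and that the lost delocalization and the bridged bicycle should give part of it back.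

The setting, unless another is named: electronic energy, ωB97M-V/def2-TZVP//B3LYP-D3(BJ)/def2-SVP, the gas phase, with a barrier measured from the separated molecules. The calculation finds a 21.6 kcal/mol barrier at ωB97M-V/def2-TZVP//B3LYP-D3(BJ)/def2-SVP in the gas phase, in electronic energy, above the separated molecules. The blind forecast of 24.0 kcal/mol for the barrier in electronic energy above the separated molecules at ωB97M-V/def2-TZVP//B3LYP-D3(BJ)/def2-SVP in the gas phase turned out 2.4 kcal/mol too high.

The same saddle point carries other numbers once the kind of energy moves on from the bare electronic value. The zero-point correction brings a 23.1 kcal/mol barrier at ωB97M-V/def2-TZVP//B3LYP-D3(BJ)/def2-SVP in the gas phase, in electronic energy with zero-point energy, above the separated molecules. Enthalpy comes to a 22.3 kcal/mol barrier at ωB97M-V/def2-TZVP//B3LYP-D3(BJ)/def2-SVP in the gas phase, in enthalpy, above the separated molecules. The step to free energy brings a 36.7 kcal/mol barrier at ωB97M-V/def2-TZVP//B3LYP-D3(BJ)/def2-SVP in the gas phase, in free energy (harmonic, 1 atm), above the separated molecules.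

The treatment of low modes after Grimme gives each vibration an entropy between that of a harmonic oscillator and that of a free rotor, closer to the rotor the softer the vibration, while zero-point energy and enthalpy stay harmonic. This treatment yields a 37.0 kcal/mol barrier at ωB97M-V/def2-TZVP//B3LYP-D3(BJ)/def2-SVP in the gas phase, in free energy (low modes after Grimme, 1 atm), above the separated molecules. Turning to the standard state, the harmonic treatment gives a 34.8 kcal/mol barrier at ωB97M-V/def2-TZVP//B3LYP-D3(BJ)/def2-SVP in the gas phase, in free energy (harmonic, 1 M), above the separated molecules. The low-mode treatment on that standard state gives a 35.1 kcal/mol barrier at ωB97M-V/def2-TZVP//B3LYP-D3(BJ)/def2-SVP in the gas phase, in free energy (low modes after Grimme, 1 M), above the separated molecules.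

The geometries can stay as they are while the level of theory moves. The barrier in electronic energy above the separated molecules in the gas phase, always with the saddle point and the minima on both sides as optimised at B3LYP-D3(BJ)/def2-SVP, comes to 17.4 kcal/mol at B3LYP-D3(BJ)/def2-SVP, 28.4 kcal/mol at B3LYP/6-31G(d), 18.6 kcal/mol at M06-2X/6-31G(d), 21.7 kcal/mol at M06-2X/def2-TZVP and 21.6 kcal/mol at ωB97M-V/def2-TZVP. Each of these can also be read against the level that produced the geometries. Taking the pairs in turn, with B3LYP-D3(BJ)/def2-SVP as the reference, B3LYP/6-31G(d)//B3LYP-D3(BJ)/def2-SVP gives a barrier, counted from the separated molecules, that is 11.0 kcal/mol higher, in electronic energy in the gas phase. Next in the row, with B3LYP-D3(BJ)/def2-SVP as the reference, M06-2X/6-31G(d)//B3LYP-D3(BJ)/def2-SVP gives a barrier, counted from the separated molecules, that is 1.2 kcal/mol higher, in electronic energy in the gas phase. Last in the row, with B3LYP-D3(BJ)/def2-SVP as the reference, M06-2X/def2-TZVP//B3LYP-D3(BJ)/def2-SVP gives a barrier, counted from the separated molecules, that is 4.3 kcal/mol higher, in electronic energy in the gas phase.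

Where does the step lead? The path shows a -25.9 kcal/mol reaction energy at ωB97M-V/def2-TZVP//B3LYP-D3(BJ)/def2-SVP in the gas phase, in electronic energy, between the minima at the two ends of the path. Its geometry level has a -18.6 kcal/mol reaction energy at B3LYP-D3(BJ)/def2-SVP in the gas phase, in electronic energy, between the minima at the two ends of the path. The two sides show a -32.0 kcal/mol reaction energy at ωB97M-V/def2-TZVP//B3LYP-D3(BJ)/def2-SVP in the gas phase, in electronic energy, between the separate, relaxed molecules of the two sides. The blind forecast of -27.0 kcal/mol for the reaction energy in electronic energy between the separate, relaxed molecules of the two sides at ωB97M-V/def2-TZVP//B3LYP-D3(BJ)/def2-SVP in the gas phase turned out 5.0 kcal/mol too high.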